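In the step `C[C:8](C)=[C:3](N)[CH:4](O)[OH:9]>>C[C:8](C)([OH:9])/[C:3](N)=[CH:4]/O`, which bonds change between the labelled atoms, and how far and which way is its barrier corrected?

The ring of atoms in which the bonds change is, at the saddle point, a ring of four atoms: C8, C3, C4 and O9. The steps of one class all share one pattern of changing bonds between the same elements; in this step a carbon-oxygen bond forms, a carbon-oxygen bond breaks, a carbon-carbon single bond becomes a double bond and a carbon-carbon double bond becomes a single bond; the members are steps that start from one molecule, taken from two public data sets and computed anew. Of a structure only the changing bonds, and which of them have an atom in common, decide on membership; 10 non-hydrogen atoms is the largest member's size.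

The reactant is a neutral open-chain molecule, an alkene that carries a geminal diol on one of its carbons, and no atom in it bears a formal charge. C8 holds two methyl groups and is double-bonded to C3. C3 holds an amino group and is singly bonded to C4. C4 holds one hydrogen and two hydroxyl groups, and O9 is the oxygen of one of these. As drawn, three bonds separate O9 from C8, along the chain through C4 and C3. In this one step, C8-O9 forms and C4-O9 breaks. C8-C3 drops to a single bond, and C3-C4 rises to a double bond. The product is a tertiary alcohol at C8, where the hydroxyl group of O9 now stands beside the two methyl groups, and its new alkene joins C3, with the amino group, to C4, with one hydroxyl group and one hydrogen.

In this class one molecule passes through the saddle point; level, geometries and harmonic frequencies: B3LYP-D3(BJ)/def2-SVP, gas phase; both barriers count from the minimum at the reactant end of the path. The energy that vibrations keep at absolute zero, the zero-point energy, differs between starting point and saddle point: that difference is added to the electronic barrier. This step's barrier goes from 62.3 kcal/mol in electronic energy to 59.8 kcal/mol with zero-point energy: by -2.5 kcal/mol. 284 steps of the class are counted: their median correction is -2.5 kcal/mol, and four of five run from -3.2 kcal/mol to -1.6 kcal/mol; this step's correction lies inside that range. The rule to carry over: electronic barrier less 2.5 kcal/mol gives the barrier with zero-point energy, within 0.9 kcal/mol for at least four in five counted steps. On this step the rule predicts 59.8 kcal/mol, the calculation finds 59.8 kcal/mol, 0.0 kcal/mol away, inside the margin.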